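In `[H]/N=[C:5](/C)[CH:6]=C.CCC(C)[OH:9]>>[H]/N=[C:5](/C)[O:9]C(C)CC.C=[CH2:6]`, which bonds change, and what barrier does this step have?

H9-C6 and O9-C5 have to form, and O9-H9 and C5-C6 have to break. A carbon-hydrogen bond forms, a carbon-oxygen bond forms, a carbon-carbon bond breaks and a hydrogen-oxygen bond breaks: this pattern the step shares with the other members of its class, steps that start from two molecules, all from a public data set, all recomputed alike. For the class it counts which bonds change and which of them share an atom, nothing else in the molecules; no member has more than 10 non-hydrogen atoms.

Start with the partner `[H]/N=[C:5](/C)[CH:6]=C`, an imine with a hydrogen on its nitrogen. Its carbon C5 carries the double bond to that nitrogen, a methyl group and a vinyl group. The vinyl group is joined to C5 through C6, which bears one hydrogen and a double bond to a terminal methylene carbon. C5-C6 is a single bond as drawn, with the carbon-nitrogen double bond on one side and the carbon-carbon double bond of the vinyl group on the other.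

The other partner, `CCC(C)[OH:9]`, is a secondary alcohol. Its oxygen O9 bears the hydrogen H9 and is joined to a secondary carbon that carries a methyl group and an ethyl group.

Each new bond joins an atom of the alcohol to an atom of the imine. At the saddle point, the reacting atoms C5, C6, H9 and O9 form a ring of four atoms.

The new bond at C5 gives `[H]/N=[C:5](/C)[O:9]C(C)CC`, in which C5 bears O9 in the place of the vinyl group, and O9 links C5 to the secondary carbon. The new bond at C6 gives ethene, `C=[CH2:6]`, in which C6 bears the former H9 in the place of C5.

Both barriers are electronic energies in the gas phase, counted from the separated molecules, on geometries from B3LYP-D3(BJ)/def2-SVP. This step's barrier is 81.4 kcal/mol at B3LYP/def2-SVP and 75.0 kcal/mol at B3LYP-D3(BJ)/def2-SVP: it moves by -6.4 kcal/mol. The class's own record, 69 steps computed alike: a median move of -4.2 kcal/mol, eight of ten from -5.2 kcal/mol to -3.4 kcal/mol: this step lies under the lower end of that span. Take the barrier at B3LYP/def2-SVP of a next step computed alike and add the median of its class; the barrier at B3LYP-D3(BJ)/def2-SVP should lie within 1.0 kcal/mol of that: it held in eight of ten or more of these steps. Taken as it is, this step's barrier at B3LYP/def2-SVP misses the one at B3LYP-D3(BJ)/def2-SVP by 6.4 kcal/mol; the sum with the median, 77.2 kcal/mol, is 2.2 kcal/mol off, outside the allowance. This step is one of the 69 steps counted.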